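`CC(O)[CH:5](C)[NH:7][CH2:3][CH3:4]`

With C4-H5 to be made and C5-H5 and C3-C4 to be broken, how high is the barrier of the step `CC(O)[CH:5](C)[NH:7][CH2:3][CH3:4]>>[CH4:4].C[C@@H](O)[C-:5](C)[NH+:7]=[CH2:3]`, and what margin does a further step of its class need? The class of this step gathers steps that start from one molecule, drawn from two public data sets and recomputed at one level, in each of which, as here, a carbon-hydrogen bond forms, a carbon-carbon bond breaks, a carbon-hydrogen bond breaks and a carbon-nitrogen single bond becomes a double bond. In the steps of one class the same bonds change and the same ones share an atom; the members have at most 9 non-hydrogen atoms.

The reactant, `[CH3:4][CH2:3][NH:7][CH:5](C)C(C)O`, is an uncharged amino alcohol and a secondary amine. Its nitrogen N7 bears one hydrogen and two carbon groups: an ethyl group, with the methylene carbon C3 bonded to N7 and the methyl carbon C4 at its end, and a four-carbon chain attached through C5. C5 bears H5, a methyl group and the neighbouring carbon with the hydroxyl group, and that carbon has a methyl group of its own. One molecule gives two. C4 parts from C3 as a methyl group and takes up H5 from C5, and this gives methane, `[CH4:4]`. At the saddle point the reacting atoms C3, C4, H5, C5 and N7 form a ring of five atoms. In the other product, `[CH2:3]=[NH+:7][C-:5](C)[C@@H](C)O`, C3-N7 rises to a double bond, with C3 a methylene end and a formal positive charge on N7, and C5 bears a formal negative charge.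

The two barriers are taken from the minimum at the reactant end of the path; one level serves throughout, B3LYP-D3(BJ)/def2-SVP in the gas phase, for geometries and harmonic frequencies too; in this class one molecule passes through the saddle point. At absolute zero the vibrations still hold energy, the zero-point energy; its change up to the saddle point corrects the electronic barrier. This step's barrier: 77.7 kcal/mol in electronic energy, 71.9 kcal/mol with zero-point energy; the correction is -5.8 kcal/mol. Among 38 steps of this class the correction runs from -6.3 kcal/mol to -3.9 kcal/mol in four cases of five, with -5.7 kcal/mol as its median; the step told here lies inside that range. For a further step of the class: its electronic barrier less 5.7 kcal/mol, margin 1.8 kcal/mol: enough in at least four of five counted steps. For this step the median correction gives 72.0 kcal/mol, the computed barrier 71.9 kcal/mol: a gap of 0.1 kcal/mol, inside the margin.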